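`c1ccc([N-:7][N+:8]#[CH:5])cc1.COC[C:6]#[N:1]`

The bonds of this step change in a ring of five reacting atoms at the saddle point, C5, N8, N7, C6 and N1, and the reaction as drawn is `c1ccc([N-:7][N+:8]#[CH:5])cc1.COC[C:6]#[N:1]>>COC[c:6]1[n:7](-c2ccccc2)[n:8][cH:5][n:1]1`. As drawn, from left to right, this step is a 1,3-dipolar cycloaddition of a nitrile imine to a nitrile. The nitrile imine is `[CH:5]#[N+:8][N-:7]c1ccccc1`, a chain of three atoms: C5 bears one hydrogen and is triply bonded to N8, N8 carries the formal positive charge and is singly bonded to N7, and N7 carries the formal negative charge and a phenyl group. Its partner is methoxyacetonitrile, `COC[C:6]#[N:1]`, in which C6 is triply bonded to N1 and also bears a methylene carbon that carries the methoxy group. Two bonds form: C5-N1 joins one end of the chain to the nitrile nitrogen, and N7-C6 joins the other end to the nitrile carbon. C5-N8 and N1-C6, each drawn triple in the reactants, are drawn as ring bonds in the product. The product `COC[c:6]1[n:1][cH:5][n:8][n:7]1-c1ccccc1` is a neutral triazole, a new ring of five atoms, in which C5 bears its hydrogen, C6 the methoxymethyl group and N7 the phenyl group. B3LYP-D3(BJ)/def2-SVP for energies, geometries and harmonic frequencies alike, ideal gases at 298.15 K and 1 atm each; in this class two molecules meet at the saddle point, and barriers count from the separated molecules. The Gibbs free energy of activation is the electronic barrier plus the changes in zero-point energy and thermal enthalpy, plus the entropy term, which is minus the temperature times the change in entropy. This step has an electronic barrier of 3.1 kcal/mol; in free energy it stands at 15.8 kcal/mol: a correction of +12.7 kcal/mol. By itself the entropy term is +12.1 kcal/mol: two molecules that moved freely are one unit at the saddle point, and that motion is now vibration. +13.2 kcal/mol is the median correction over 39 of the class's steps, and +12.2 kcal/mol to +14.0 kcal/mol holds four in five of them; the step told here lies inside that range. An estimate for a further step of the class: its electronic barrier and 13.2 kcal/mol on top, give or take 1.0 kcal/mol; at least four counted steps in five bear that out. Here: 3.1 kcal/mol plus 13.2 kcal/mol makes 16.3 kcal/mol, against 15.8 kcal/mol computed: 0.5 kcal/mol apart, inside the margin.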